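`CC(C)[C:4]#[N+:3][CH2-:8].C[C:9](C)=[N:6]C(F)(F)F`

How does the barrier of this ring closure respond when the group on C4 is changed, and what else changes with it?

Start with that one position, the group on C4. Five groups are tried there: isopropyl, methoxymethyl, propyl, cyclopropyl and difluoromethyl. Here is the isopropyl member as drawn: `CC(C)[C:4]#[N+:3][CH2-:8].C[C:9](C)=[N:6]C(F)(F)F>>CC(C)[C:4]1=[N:3][CH2:8][N:6](C(F)(F)F)[C:9]1(C)C`. One molecule has C4 triply bonded to N3, and N3 carries C8, a methylene end with a formal negative charge, while N3 itself bears the formal positive charge. The other molecule, `C[C:9](C)=[N:6]C(F)(F)F`, is the same in all five members: C9 is doubly bonded to N6, with two methyl groups on C9 and a trifluoromethyl group on N6.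

In every member C4-C9 forms and C8-N6 forms, in the same step. No bond is drawn as breaking, C4-N3 drops to a double bond, and C9-N6 drops to a single bond. The product `CC(C)C1=NCN(C(F)(F)F)C1(C)C` carries a five-membered ring.

What differs sits directly on C4, one of the atoms that takes up a new bond, and it stays outside the new ring. The drawings sort the groups into two sets. In propyl, isopropyl and cyclopropyl (`[CH2-:8][N+:3]#[C:4]C1CC1`), the group holds only carbon and hydrogen. In methoxymethyl (`[CH2-:8][N+:3]#[C:4]COC`) and difluoromethyl (`[CH2-:8][N+:3]#[C:4]C(F)F`), the carbon bound to C4 bears oxygen or fluorine.

Three questions are open now. How high is each barrier? Does the reaction energy change along with it? What does the transition state look like in each member?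

First, the convention for the energies: the level is ωB97M-V/def2-TZVP//B3LYP-D3(BJ)/def2-SVP in the gas phase, the energies are given in electronic energy and a barrier is counted from the complex of the two partners, unless something else is named. Now the barriers. In rising order of the barrier in electronic energy above the complex of the two partners at ωB97M-V/def2-TZVP//B3LYP-D3(BJ)/def2-SVP in the gas phase: the propyl member, 6.5 kcal/mol, and the cyclopropyl member, 6.6 kcal/mol, and the isopropyl member, 6.8 kcal/mol, about the same; the methoxymethyl member, 9.0 kcal/mol, and the difluoromethyl member, 9.2 kcal/mol, about the same. The whole spread amounts to a range of 2.7 kcal/mol between the lowest and the highest value of the barrier in electronic energy above the complex of the two partners at ωB97M-V/def2-TZVP//B3LYP-D3(BJ)/def2-SVP in the gas phase in the series.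

Does the reaction energy change from member to member along with the barrier? In rising order of the reaction energy in electronic energy between the minima at the two ends of the path at ωB97M-V/def2-TZVP//B3LYP-D3(BJ)/def2-SVP in the gas phase: the cyclopropyl member, -61.8 kcal/mol, and the propyl member, -61.8 kcal/mol, and the difluoromethyl member, -61.1 kcal/mol, and the isopropyl member, -61.1 kcal/mol, about the same; the methoxymethyl member, -57.6 kcal/mol.

Turn next to the transition state, where one term needs defining: the bond orders are of Wiberg's kind, in the IAO basis, at B3LYP-D3(BJ)/def2-SVP. The transition state is early in all five members. How far have the two new bonds come, and which has come further? Take the propyl member: on average the two forming bonds stand at 23% of their change in bond order at the transition state of the propyl member, and C4-C9 is further along than C8-N6 at the transition state of the propyl member. The difluoromethyl member gives a second case: on average the two forming bonds stand at 26% of their change in bond order at the transition state of the difluoromethyl member, and C4-C9 is further along than C8-N6 at the transition state of the difluoromethyl member.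

How evenly do the two bonds change across all five? In rising order of the synchronicity at the transition state: the cyclopropyl member, 0.55, and the isopropyl member, 0.55, and the propyl member, 0.55, and the methoxymethyl member, 0.58, about the same; the difluoromethyl member, 0.66.

That leaves the distances themselves. For C4-C9, the optimised structures have C4-C9 at 2.18 Å at the transition state of the propyl member and C4-C9 at 2.13 Å at the transition state of the methoxymethyl member.

The other new bond comes next. In rising order of the length of C8-N6 at the transition state: the difluoromethyl member, 2.52 Å; the methoxymethyl member, 2.62 Å; the cyclopropyl member, 2.68 Å, and the isopropyl member, 2.69 Å, and the propyl member, 2.69 Å, about the same.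

Does the C8-N6 distance go along with the barrier across these members?

Among the five members, in every pair that differs in both, the lower barrier in electronic energy above the complex of the two partners at ωB97M-V/def2-TZVP//B3LYP-D3(BJ)/def2-SVP in the gas phase goes with the longer C8-N6 distance at the transition state.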